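`CC(=O)O/[CH:7]=[CH:6]\[CH2:3][O:5][C:1]#[N:9]`

What does swapping the isopropoxy group on C7 for an acetoxy group do to this rearrangement?

Begin with the ring of six atoms in which the bonds change: C7, C6, C3, O5, C1 and N9. In the acetoxy member the whole step is drawn as `CC(=O)O/[CH:7]=[CH:6]\[CH2:3][O:5][C:1]#[N:9]>>CC(=O)O[C@H:7]([CH:6]=[CH2:3])[N:9]=[C:1]=[O:5]`, and in the isopropoxy member as `CC(C)O/[CH:7]=[CH:6]\[CH2:3][O:5][C:1]#[N:9]>>CC(C)O[C@@H:7]([CH:6]=[CH2:3])[N:9]=[C:1]=[O:5]`. Walk around the ring in the drawing. N9-C7 forms and O5-C3 breaks, while C6-C7 drops to a single bond and C3-C6 rises to a double bond. C1-O5 also rises to a double bond, and C1-N9 drops from a triple to a double bond.

The one change sits on C7, an atom that gains a bond: it carries the isopropoxy group in one member and the acetoxy group in the other. The rest of the two molecules is identical. Now the questions. How high is the barrier in each member? How long is the forming bond at C7 at each transition state, and how long is the breaking bond at C3? Where does each step end?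

The barrier comes first. For the energies in this answer, here the level is ωB97M-V/def2-TZVP//B3LYP-D3(BJ)/def2-SVP in the gas phase, energies are told in electronic energy and a barrier is measured from the reactant at its lowest located minimum, save where something else is named. Going from the isopropoxy member to the acetoxy member raises the barrier in electronic energy above the reactant at its lowest located minimum at ωB97M-V/def2-TZVP//B3LYP-D3(BJ)/def2-SVP in the gas phase by 4.5 kcal/mol, from 13.1 kcal/mol to 17.6 kcal/mol.

Now look at each transition state, one bond at a time. The group was changed on C7, and the bond that closes at C7 is N9-C7. N9-C7 at the transition state of the acetoxy member, 2.52 Å, is shorter than that bond at the transition state of the isopropoxy member, 2.71 Å. At the other side of the ring stands the bond that breaks at C3: O5-C3 at the transition state of the isopropoxy member, 2.04 Å, is shorter than that bond at the transition state of the acetoxy member, 2.08 Å.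

Lengths are one measure and bond orders are another; the bond orders are of Wiberg's kind, in the IAO basis, at B3LYP-D3(BJ)/def2-SVP. How much of the change in bond order has each member made at its saddle point? The mean share of their change in bond order that the two forming and breaking bonds have made at the transition state of the isopropoxy member, 34%, and that at the transition state of the acetoxy member, 38%, are about the same. Within each member, which bond is further along? At the transition state of the isopropoxy member, O5-C3 is further along than N9-C7, and at the transition state of the acetoxy member, O5-C3 is further along than N9-C7. How evenly do the two bonds change? The synchronicity at the transition state of the acetoxy member, 0.36, is larger than that at the transition state of the isopropoxy member, 0.26. And the place on the path? The transition state is early in both members.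

Where does each member arrive at the end of the step? The reaction energy in electronic energy between the reactant and the product, each at its lowest located minimum at ωB97M-V/def2-TZVP//B3LYP-D3(BJ)/def2-SVP in the gas phase for the acetoxy member, -27.5 kcal/mol, is lower than that for the isopropoxy member, -23.0 kcal/mol. Beside the first pair of barriers stands a second pair: the barrier in electronic energy above the reactant at its lowest located minimum at B3LYP-D3(BJ)/def2-SVP in the gas phase for the acetoxy member, 14.3 kcal/mol, is higher than that for the isopropoxy member, 9.3 kcal/mol.

Does the N9-C7 distance at the transition state go along with the barrier here?

In this pair the lower barrier in electronic energy above the reactant at its lowest located minimum at ωB97M-V/def2-TZVP//B3LYP-D3(BJ)/def2-SVP in the gas phase goes with the longer N9-C7 distance at the transition state.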